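`COC(=O)[N+:1](=[O:4])[O-:7].C[CH:8]=[CH2:3]`

Take the ring of atoms in which the bonds change: N1, O4, C3, C8 and O7, five atoms at the saddle point, in the endo shape. One partner is `COC(=O)[N+:1](=[O:4])[O-:7]`, where N1 carries O4, O7 and the carbon of the ester group. The other is `[CH2:3]=[CH:8]C`, with the methyl group on C8 and C3 as the methylene end. Two bonds form, O4-C3 and O7-C8. O4-N1 drops to a single bond, and C3-C8 drops to a single bond. The product is `COC(=O)N1OC[C@@H](C)O1`. As drawn, it is a five-membered ring of one nitrogen, two oxygens and two carbons, and the ester group stays on the nitrogen.

When I read a result like this, I want to pin down a few things. How high is the barrier for this pair? How much energy comes out over the whole step? And what do other levels give for those two figures?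

The saddle point and the minima on both sides were optimised at B3LYP-D3(BJ)/def2-SVP. The other two levels are single points on those structures. What follows is electronic energy at B3LYP-D3(BJ)/def2-SVP in the gas phase wherever nothing else is named, with each barrier counted from the separated molecules.

For this step the calculation finds a barrier in electronic energy above the separated molecules at B3LYP-D3(BJ)/def2-SVP in the gas phase that comes to 16.5 kcal/mol. Over the whole step it gives a reaction energy of -17.3 kcal/mol in electronic energy between the separate, relaxed molecules of the two sides at B3LYP-D3(BJ)/def2-SVP in the gas phase.

Next comes the first of the two single points. What does it give for the climb? Here we have a barrier in electronic energy above the separated molecules at M06-2X/6-31G(d)//B3LYP-D3(BJ)/def2-SVP in the gas phase that comes to 17.5 kcal/mol. For the whole step, the figure is a reaction energy of -30.6 kcal/mol in electronic energy between the separate, relaxed molecules of the two sides at M06-2X/6-31G(d)//B3LYP-D3(BJ)/def2-SVP in the gas phase. How far does that barrier stand from the one at the geometry's own level? Set against B3LYP-D3(BJ)/def2-SVP, M06-2X/6-31G(d)//B3LYP-D3(BJ)/def2-SVP moves the barrier, counted from the separated molecules, by 0.9 kcal/mol, which counts as about the same, both in electronic energy in the gas phase.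

The remaining single point brings two figures in turn, the climb and then the whole step. The climb comes out as a barrier in electronic energy above the separated molecules at M06-2X/6-311+G(d,p)//B3LYP-D3(BJ)/def2-SVP in the gas phase that comes to 20.6 kcal/mol. The whole step comes out as a reaction energy of -25.0 kcal/mol in electronic energy between the separate, relaxed molecules of the two sides at M06-2X/6-311+G(d,p)//B3LYP-D3(BJ)/def2-SVP in the gas phase. And the shift for this last level? Set against B3LYP-D3(BJ)/def2-SVP, M06-2X/6-311+G(d,p)//B3LYP-D3(BJ)/def2-SVP raises the barrier, counted from the separated molecules, by 4.1 kcal/mol, both in electronic energy in the gas phase.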